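Which bonds change in this step, and how high is its barrier?

Start with the groups on the reacting atoms, as drawn in `C/[N:7]=[CH:3]/[O:6][C:2](=O)c1cccc(F)c1>>C[N:7]([CH:3]=[O:6])[C:2](=O)c1cccc(F)c1`. The step drawn here, read from left to right, is a Mumm rearrangement. In the reactant, N7 carries a methyl group and is joined by a double bond to C3. C3 carries a single hydrogen and, besides N7, O6. O6 is a bridge: its other bond goes to C2. C2 is a carbonyl carbon, and its third substituent is a benzene ring with a fluorine in the meta position relative to C2. So the fluorinated benzoyl group, the unit of C2, its carbonyl oxygen and the ring, sits on oxygen, while the nitrogen carries the methyl group and C3.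

Now read the chain of reacting atoms in the order C2, O6, C3, N7. The two atoms that have to bond stand at its ends, and O6 and N7 are both neighbours of C3. Four bonds change among these four atoms. N7-C2 forms. O6-C2 breaks, so the benzoyl group leaves oxygen for nitrogen. C3-O6 rises to a double bond, and C3-N7 drops to a single bond. The carbonyl group at C2, the ring with its fluorine, the methyl group on N7 and the hydrogen on C3 stay as drawn. The product holds a new formyl group, made of C3, O6 and the hydrogen, and N7 now bears that formyl group, the benzoyl group and the methyl group.

Barriers from the reactant at its lowest located minimum, in electronic energy, in the gas phase, on geometries optimised at B3LYP-D3(BJ)/def2-SVP. 24.4 kcal/mol at B3LYP/def2-SVP, 22.6 kcal/mol at B3LYP-D3(BJ)/def2-SVP: this step's barrier moves by -1.8 kcal/mol between the two. The class's own record, 110 steps computed alike: a median move of -1.0 kcal/mol, eight of ten from -2.0 kcal/mol to +0.3 kcal/mol: this step lies inside that span. A next step of this class computed alike: its barrier at B3LYP/def2-SVP plus the class's median, give or take 1.3 kcal/mol, is what to expect at B3LYP-D3(BJ)/def2-SVP: it held in eight of ten or more of these steps. For this step too the sum came within the allowance: 23.4 kcal/mol, 0.8 kcal/mol from its barrier at B3LYP-D3(BJ)/def2-SVP; taken as it is, the barrier at B3LYP/def2-SVP misses that at B3LYP-D3(BJ)/def2-SVP by 1.8 kcal/mol; this step is one of the 110 steps counted.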